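A: In `C[C:9](=O)[CH:8](O)/[C:7](N)=[CH:2]\C>>C[C:9](=O)[CH:2](C)/[C:7](N)=[CH:8]\O` one bond has to be made and one has to be broken: C9-C2 forms and C8-C9 breaks.

B: And the atoms between them?

A: C8-C7 rises to a double bond and C7-C2 drops to a single bond. So C9, with its methyl group and its carbonyl oxygen, moves from C8 to C2. C8 keeps its hydroxyl group, C7 its amino group and C2 its methyl group.

B: What does the saddle point look like, and where was it found?

A: At the saddle point C9, C8, C7 and C2 form a ring of four atoms. The saddle point and the minima on both sides were optimised at B3LYP-D3(BJ)/def2-SVP, and every other level is a single point on those geometries.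

B: Then two questions are open. How high is this barrier, and how far does the number differ from level to level? Which energy are we talking about?

A: Unless something else is named, an energy here is an electronic energy at B3LYP-D3(BJ)/def2-SVP in the gas phase, and a barrier is counted from the minimum at the reactant end of the path.

B: Start with the shifts. What does going to B3LYP/def2-SVP do to the barrier?

A: Set against B3LYP-D3(BJ)/def2-SVP, B3LYP/def2-SVP//B3LYP-D3(BJ)/def2-SVP moves the barrier, counted from the minimum at the reactant end of the path, by 0.5 kcal/mol, which counts as about the same, both in electronic energy in the gas phase.

B: And going to ωB97M-V/def2-TZVP, with its other functional and other basis set?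

A: Set against B3LYP-D3(BJ)/def2-SVP, ωB97M-V/def2-TZVP//B3LYP-D3(BJ)/def2-SVP raises the barrier, counted from the minimum at the reactant end of the path, by 2.3 kcal/mol, both in electronic energy in the gas phase.

B: Now the barriers themselves, in that order of levels.

A: In the calculation, the barrier in electronic energy above the minimum at the reactant end of the path in the gas phase, always with the saddle point and the minima on both sides as optimised at B3LYP-D3(BJ)/def2-SVP, comes to 44.8 kcal/mol at B3LYP-D3(BJ)/def2-SVP, 45.4 kcal/mol at B3LYP/def2-SVP and 47.1 kcal/mol at ωB97M-V/def2-TZVP.

B: What about the two ends of the path, set against each other?

A: The step comes out with a reaction energy in electronic energy between the minima at the two ends of the path at B3LYP-D3(BJ)/def2-SVP in the gas phase that comes to -0.1 kcal/mol.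

B: And at the first of the single points?

A: There the step has a reaction energy in electronic energy between the minima at the two ends of the path at B3LYP/def2-SVP//B3LYP-D3(BJ)/def2-SVP in the gas phase that comes to 0.3 kcal/mol.

B: And at the remaining one?

A: The calculation arrives at a reaction energy in electronic energy between the minima at the two ends of the path at ωB97M-V/def2-TZVP//B3LYP-D3(BJ)/def2-SVP in the gas phase that comes to 0.9 kcal/mol.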